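Which bonds change in this reaction: `[N-:8]=[N+:5]=[O:6].CC(=O)C1=CC(=O)[CH:2]=[CH:3]C1=O>>CC(=O)C1=CC(=O)[C@H:2]2[O:6][N:5]=[N:8][C@H:3]2C1=O`?

Two bonds have to be made, O6-C2 and N8-C3. C2-C3 drops to a single bond, and O6-N5 drops to a single bond.

The step drawn here, read from left to right, is a 1,3-dipolar cycloaddition of nitrous oxide to an alkene.

On the left stands nitrous oxide, a chain of three atoms, N8, N5 and O6, drawn with a positive formal charge on the central N5 and a negative one on the terminal N8. Its partner is a six-membered carbon ring with two ring carbonyl groups at opposite ring positions, an acetyl group on one ring carbon, and two ring double bonds. One of those double bonds is C2-C3, the alkene that reacts. C2 and C3 each carry one hydrogen, and each is bonded to a ring carbonyl carbon. The carbonyl carbon on C3 is bonded to the ring carbon with the acetyl group; the one on C2 is bonded to a ring carbon bearing hydrogen.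

On the right stands one molecule with no formal charges as drawn. O6 is bonded to C2 and N8 to C3, and a five-membered ring closes through C2, O6, N5, N8 and C3. This new ring shares C2-C3 with the six-membered ring, and the drawing makes C2 and C3 stereocentres.

Reaction energies are differences between the separate, relaxed molecules of the two sides; the two levels differ in how the energy is computed, not in the structures: the geometries are those of B3LYP-D3(BJ)/def2-SVP; all energies are electronic energies in the gas phase.

From M06-2X/def2-TZVP to ωB97M-V/def2-TZVP this step's reaction energy goes from 1.7 kcal/mol to -1.2 kcal/mol; the shift is -2.9 kcal/mol; so the reaction energy changes sign with the level.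

Among the 152 steps counted for this class, the median shift is -2.5 kcal/mol and eight of ten fall between -3.0 kcal/mol and -1.8 kcal/mol; this step, one of those counted, lies inside that span.

With a further step of this class in hand, the reaction energy at ωB97M-V/def2-TZVP is estimated as the one at M06-2X/def2-TZVP less 2.5 kcal/mol, give or take 0.7 kcal/mol, that span's farthest reach from its median; that margin is on the change of level alone.

For this step the rule yields 1.7 kcal/mol less 2.5 kcal/mol, that is -0.8 kcal/mol, against -1.2 kcal/mol at ωB97M-V/def2-TZVP, 0.4 kcal/mol away, inside the margin.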